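Bonds to make and break, by label, start from this drawing: `O=[C:3]=[CH2:1].CC[C:6]#[C:9]N(C)C(C)=O>>CC[C:6]1=[C:9](N(C)C(C)=O)[C:3](=O)[CH2:1]1`. The step drawn here, read from left to right, is a [2+2] cycloaddition of a ketene with an alkyne to a cyclobutenone.

Two bonds form: C1-C6 and C3-C9. Neither molecule has a bond drawn as breaking outright; C1-C3 and C9-C6 change order. In the ketene, C1 is the methylene end with two hydrogens, and C3 is the central carbon, double-bonded to C1 on one side and to the oxygen on the other. C1-C3 drops to a single bond. In the alkyne, C6 carries an ethyl group and C9 carries a nitrogen; that nitrogen also bears a methyl group and an acetyl group, which makes it an amide nitrogen. C9-C6, triple on the left of the drawing, is double on the right. C1-C6 ties the methylene end to the ethyl-bearing carbon, and C3-C9 ties the central ketene carbon to the nitrogen-bearing carbon. In the product, the carbonyl carbon C3 lies in the ring between C1 and C9, with the amide nitrogen on the neighbouring alkene carbon.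

As its zero a barrier has the separated molecules; barriers are told in electronic energy, at B3LYP-D3(BJ)/def2-SVP; the structures are the gas-phase ones throughout, and a solvent model is laid on them in single-point calculations. The barrier of this step is 19.9 kcal/mol in the gas phase, 18.3 kcal/mol in a conductor-like polarizable continuum model of acetonitrile; that makes a shift of -1.6 kcal/mol. Across the 80 steps counted in this class, the barrier shifts by a median of -1.7 kcal/mol, in eight of ten steps by -3.2 kcal/mol to -0.4 kcal/mol; this step is one of the counted; it lies within that span. As for a further step of this class, take 1.7 kcal/mol off the value in the gas phase, and the result estimates that step's barrier in the conductor-like model of acetonitrile; the margin that goes with the estimate is 1.5 kcal/mol, the farthest that the span runs from its median; the margin is on the shift alone, not on how true the continuum model is; at 1.5 kcal/mol the margin is over half of the median's 1.7 kcal/mol: the rule says which way the barrier shifts rather than how far. On the present step 19.9 kcal/mol less 1.7 kcal/mol comes out at 18.2 kcal/mol; computed in the conductor-like model of acetonitrile, the barrier is 18.3 kcal/mol, and that leaves 0.1 kcal/mol, inside the margin; had nothing been taken off, 1.6 kcal/mol would lie between the two.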